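Start with what hangs on the reacting atoms in the reactant, `CO[C:6](=[O:9])[N:4](C)[SiH3:2]`. N4 carries three groups: a methyl group, the silyl group through Si2, and the carbonyl carbon C6. C6 in turn bears the doubly bonded oxygen O9, and a methoxy group through an oxygen that has no label. So the reactant is a carbamate with silicon on its nitrogen. Si2 has three hydrogens and N4 as its neighbours, and O9 has C6 as its only neighbour. The product as drawn is `CO/[C:6]([O:9][SiH3:2])=[N:4]\C`. Here O9 sits between C6 and Si2, N4 keeps its methyl group and is double-bonded to C6, and C6 still has its methoxy group. Si2 still has its three hydrogens. Both structures are neutral as drawn. Count the atoms on the two sides and they are the same, so the two structures are isomers.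

As drawn, from left to right, this step is a 1,3-shift of a silyl group from nitrogen to oxygen.

Now the bookkeeping, bond by bond. Si2-O9 forms. Si2-N4 breaks. Those are the one bond that appears and the one bond that vanishes in the drawing. N4-C6 rises to a double bond. C6-O9 drops to a single bond. That makes four bonds in play, and all four lie among the atoms Si2, N4, C6 and O9. The methyl group on N4, the methoxy group on C6 and the three hydrogens on Si2 are attached in the same way on both sides.

Going through the atoms one at a time is a useful check. N4 goes from three neighbours to two. O9 goes from one neighbour to two. C6 has three neighbours on both sides, and they are the same three atoms; what differs is which of N4 and O9 holds the double bond. Si2 has one neighbour other than hydrogen on both sides, but that neighbour is a different atom. N4 and O9 are both attached to C6, so the silyl group ends up on the other atom attached to that same carbon. For the path, the two bonds to watch are Si2-N4 and Si2-O9, one at each end of the silyl group's journey.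

A bond's progress is the share made of its change in Wiberg bond order from end to end of the path; the energies, electronic, in the gas phase, at B3LYP-D3(BJ)/def2-SVP, count from the minimum at the reactant end of the path. 19.8 kcal/mol up to the saddle point, +13.2 kcal/mol from end to end of the path. At the saddle point Si2-O9 measures 1.93 Å (bond order 0.45) and Si2-N4 measures 2.03 Å (bond order 0.45). 55%: so far, on the mean, the two forming and breaking bonds have come at the saddle point; over 46 steps of the class, computed alike, the median is 51%, and the middle eight tenths run from 48% to 55%: this step lies at the upper edge of that span, within a point of its end. Of these steps the half with a reaction energy of +9.2 kcal/mol or under has its saddle points at a median of 49%, the other half at 53%: in this class the bonds have come less far at the saddle points of the less uphill steps; this step is of the more uphill half. Three classes computed alike, in the order of their median reaction energies, each with that median and with the median of how far the bonds have come at its saddle points: 67 steps of the kind an allylboration of an aldehyde: -36.4 kcal/mol, 38%; 54 steps of the kind a ring closure of an alpha-diazoimine to a 1,2,3-triazole: -22.4 kcal/mol, 20%; this step's own class, 46 steps: +9.2 kcal/mol, 51%. Eight of ten or more of the steps of this step's class keep within 4 points of its median; allow for as much on a next step of the class; less far the less uphill that next step is.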